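How high is the barrier for this step, `COC(=O)C[N+:3](=[CH2:1])[O-:9].COC(OC)[C:5]#[CH:2]>>COC(=O)C[N:3]1[CH2:1][C:5](C(OC)OC)=[CH:2][O:9]1`, and what does its transition state look like?

On seeing the two structures, the forecaster reasoned that the chain from C1 through N3 to O9 would add across the triple bond in one event. The step drawn here, read from left to right, is a 1,3-dipolar cycloaddition of a nitrone to an alkyne. Partner A is `[CH2:1]=[N+:3]([O-:9])CC(=O)OC`, which bears C1, N3 and O9, and partner B is `[CH:2]#[C:5]C(OC)OC`, which bears C2 and C5.

Let us read the drawing slowly before we go on. C1 is the unsubstituted methylene end of the nitrone, N3 carries the ester-bearing methylene group, and O9 is the oxygen with the formal negative charge. In partner B, C5 carries the acetal group and C2 is the terminal carbon. Two bonds form, C1-C5 and O9-C2, and they close a five-membered ring in which N3 and O9 are joined and a double bond remains between C5 and C2.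

Now back to the forecaster's line of thought. The forecaster reasoned that the terminal carbon C2 should carry the larger acceptor coefficient and that O9 should be the more nucleophilic end of partner A. It expected O9-C2 to be the shorter of the two forming bonds at the transition state and C1-C5 the longer one. The forecaster judged that both forming bonds should stand roughly midway in bond order and that the transition state should be central. The forecaster argued that the acetal group on C5 should lift the barrier above that of an unsubstituted alkyne. It expected the barrier above the complex to include the cost of aligning the two partners.

Keep that line of thought in view while we turn to the calculation. It locates a saddle point with a single imaginary frequency of 391i cm-1, and the path has a single stage. C1-C5 makes up 63% of the stretching of the two forming bonds in the imaginary mode, and O9-C2 makes up 37% of the stretching of the two forming bonds in the imaginary mode.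

Take the geometry before any energy. The optimised structure has a C1-C5 distance of 2.21 Å at the transition state. The forecast of 2.32 Å for C1-C5 is 0.11 Å longer than the calculated value and counts as a hit. The other new bond stands at an O9-C2 distance of 2.14 Å. The forecast of 2.18 Å for O9-C2 is 0.04 Å longer than the calculated value and counts as a hit. For comparison, the ring closes with a C1-C5 distance of 1.51 Å at the product end of the path and an O9-C2 distance of 1.36 Å.

Bonds also have a measure beyond their length. The bond orders are of Wiberg's kind, in the IAO basis and the charges are IAO charges, at B3LYP-D3(BJ)/def2-SVP. How far, then, have the new bonds come? The bond order of C1-C5 at the transition state, 0.32, and that of O9-C2, 0.30, are about the same. Inside the partners, the bonds under change show a C1-N3 bond order of 1.40 at the transition state, a C5-C2 bond order of 2.51 and an N3-O9 bond order of 1.24. C1-C5 stands at 32% of its change in bond order, and O9-C2 stands at 28% of its change in bond order. The two forming bonds have made 30% of their change in bond order on average. The blind forecast that the transition state would be central does not hold: this is an early transition state.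

Turn now to the frontier orbitals of the free partners. Partner A has the HOMO of partner A at -6.3 eV at B3LYP-D3(BJ)/def2-SVP and the LUMO of partner A at -0.9 eV at B3LYP-D3(BJ)/def2-SVP. Partner B has the HOMO of partner B at -7.5 eV at B3LYP-D3(BJ)/def2-SVP and the LUMO of partner B at 0.7 eV at B3LYP-D3(BJ)/def2-SVP. The gap from the HOMO of partner B to the LUMO of partner A at B3LYP-D3(BJ)/def2-SVP, 6.5 eV, is smaller than the gap from the HOMO of partner A to the LUMO of partner B at B3LYP-D3(BJ)/def2-SVP, 7.0 eV. Between the partners, partner A has given up 0.04 e of charge at the transition state, and partner B has taken up 0.04 e of charge at the transition state.

That leaves the energies, and we need to fix their terms. What follows is free energy (low modes after Grimme, 1 atm) at ωB97M-V/def2-TZVP on geometries from B3LYP-D3(BJ)/def2-SVP in the gas phase, with each barrier counted from the complex of the two partners, wherever nothing else is named. What does it cost to bring the partners into shape? The electronic distortion energy of partner A at B3LYP-D3(BJ)/def2-SVP in the gas phase, 13.4 kcal/mol, is larger than that of partner B, 8.8 kcal/mol. Against that cost stands an electronic interaction energy of -20.4 kcal/mol between the two distorted partners at the transition state at B3LYP-D3(BJ)/def2-SVP in the gas phase. The step as a whole comes out with a reaction energy that comes to -44.4 kcal/mol between the minima at the two ends of the path, in free energy (low modes after Grimme, 1 atm) at ωB97M-V/def2-TZVP//B3LYP-D3(BJ)/def2-SVP in the gas phase. On the way to the transition state the partners face a barrier that comes to 17.8 kcal/mol above the complex of the two partners, in free energy (low modes after Grimme, 1 atm) at ωB97M-V/def2-TZVP//B3LYP-D3(BJ)/def2-SVP in the gas phase. The blind forecast of 24.0 kcal/mol for the barrier in free energy (low modes after Grimme, 1 atm) above the complex of the two partners at ωB97M-V/def2-TZVP//B3LYP-D3(BJ)/def2-SVP in the gas phase lies 6.2 kcal/mol over the calculated value.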